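Let us start with the bonds, because they tell you what kind of step this is. In `C=[N:6]/[CH:7]=[C:4](/O)[C:8]#N` the bond N6-C8 forms, while C4-C8 breaks and C7-N6 breaks. The bond C4-C7, drawn double in the starting molecule, is drawn triple in `O[C:4]#[CH:7]`. What becomes of the cyano group? Its carbon, C8, leaves C4 and ends up on N6, so the second fragment is `C=[N:6][C:8]#N`. One molecule goes in, two come out.

Now look at which atoms take part: N6, C7, C4 and C8. At the saddle point these reacting atoms form a ring of four atoms.

How high is the saddle point, and how does the answer depend on the level you name with it? Keep in mind how the numbers were made. The saddle point and the minima on both sides were optimised at B3LYP-D3(BJ)/def2-SVP, and every other level is a single point on those structures. You also need a convention before any energy is quoted: barriers are counted from the minimum at the reactant end of the path; unless something else is named they are given in electronic energy, in the gas phase, at B3LYP-D3(BJ)/def2-SVP.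

Begin with the geometry's own level, where the calculation finds a barrier of 86.0 kcal/mol in electronic energy above the minimum at the reactant end of the path at B3LYP-D3(BJ)/def2-SVP in the gas phase. For the two fragments against the starting molecule you get a reaction energy in electronic energy between the minima at the two ends of the path at B3LYP-D3(BJ)/def2-SVP in the gas phase that comes to 43.9 kcal/mol.

What does the dispersion term do here? Leave it out and you have a barrier of 86.8 kcal/mol in electronic energy above the minimum at the reactant end of the path at B3LYP/def2-SVP//B3LYP-D3(BJ)/def2-SVP in the gas phase. Put as a shift, at B3LYP-D3(BJ)/def2-SVP, in electronic energy, the D3(BJ) dispersion term moves the barrier, counted from the minimum at the reactant end of the path, by 0.8 kcal/mol, which counts as about the same.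

Then comes the remaining level on the same structures. For the climb it yields a barrier of 93.6 kcal/mol in electronic energy above the minimum at the reactant end of the path at M06-2X/def2-TZVP//B3LYP-D3(BJ)/def2-SVP in the gas phase. The step as a whole comes with a reaction energy in electronic energy between the minima at the two ends of the path at M06-2X/def2-TZVP//B3LYP-D3(BJ)/def2-SVP in the gas phase that comes to 41.3 kcal/mol. And the shift against the geometry's own level? For this saddle point, in electronic energy in the gas phase, the change from B3LYP-D3(BJ)/def2-SVP to M06-2X/def2-TZVP//B3LYP-D3(BJ)/def2-SVP raises the barrier, counted from the minimum at the reactant end of the path, by 7.5 kcal/mol.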